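`CC(C)(C)[N:4]=[N+:5]=[N-:9].NC(=O)[CH:6]=[CH2:3]`

The ring to keep in view holds five atoms, N4, N5, N9, C3 and C6, and the whole step is this: `CC(C)(C)[N:4]=[N+:5]=[N-:9].NC(=O)[CH:6]=[CH2:3]>>CC(C)(C)[N:4]1[N:5]=[N:9][CH2:3][C@@H:6]1C(N)=O`. The step drawn here, read from left to right, is a 1,3-dipolar cycloaddition of an azide to an alkene.

On the left stand two molecules. One is tert-butyl azide, `CC(C)(C)[N:4]=[N+:5]=[N-:9]`, a chain of three nitrogens, N4, N5 and N9, with the tert-butyl group on N4. As drawn, that chain carries a formal plus charge on N5 and a formal minus charge on N9. The other is acrylamide, `[CH2:3]=[CH:6]C(N)=O`, a primary amide with its carbonyl carbon attached to C6 of the double bond C6-C3. C3 is the methylene end of that alkene. On the right stands one molecule, `CC(C)(C)N1N=NC[C@@H]1C(N)=O`, a five-membered ring that carries no formal charges.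

Two bonds are new. N4-C6 forms, joining the nitrogen that bears the tert-butyl group to the carbon that bears the amide group. N9-C3 forms, joining the terminal nitrogen to the methylene end. N4-N5, drawn double on the left, drops to a single bond. C6-C3 drops to a single bond too. No pair of atoms bonded on the left is unbonded on the right, so no bond is gone outright. C6 is a stereocentre in the product, drawn as a single enantiomer.

Both reaction energies are taken between the separate, relaxed molecules of the two sides, the reactant side's energy being taken off the product side's; the level is B3LYP-D3(BJ)/def2-SVP in the gas phase, for geometries and harmonic frequencies too; the class is one in which two molecules become one. For this step the calculation gives a reaction energy of -28.0 kcal/mol in electronic energy and of -23.5 kcal/mol with zero-point energy: its correction is +4.5 kcal/mol. The correction is a change in zero-point energy, the energy that every vibration keeps even at absolute zero: where two molecules join, part of their translation and rotation turns into new vibrations, which add to the product side's zero-point energy. Class aside, over 22,029 computed steps in which two molecules become one, none larger than 28 non-hydrogen atoms, the median correction is +4.5 kcal/mol, four in five from +3.4 kcal/mol to +5.6 kcal/mol; a step of an unknown class can go by this: add 4.5 kcal/mol to its electronic reaction energy, give or take 1.1 kcal/mol. That margin comes from the classes counted, most of them cycloadditions, and holds less often outside them. In this one class 636 steps are counted: median correction +4.0 kcal/mol, four fifths of them between +3.6 kcal/mol and +4.5 kcal/mol; the step told here stands at the upper end of that range. On a further step of the class the estimate of the reaction energy with zero-point energy is its electronic reaction energy plus 4.0 kcal/mol, give or take 0.5 kcal/mol, as far as that range reaches from the median; neither margin says how accurate a reaction energy is at this level: each measures the spread of the correction. On this step the rule by the count of molecules gives -23.5 kcal/mol, which is the computed value to the tenth. The class's rule on this step: -28.0 kcal/mol plus 4.0 kcal/mol gives -24.0 kcal/mol, 0.5 kcal/mol from the computed -23.5 kcal/mol, inside the class's margin of 0.5 kcal/mol; of the two the rule by the count of molecules lands nearer.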